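`C[Si](C)(C)c1cc[c:3]([O:7]/[CH:9]=[N:6]/C)nc1`

I start with what is drawn. C3 is a pyridine ring carbon. It carries O7 and sits next to the ring nitrogen. A trimethylsilyl group sits across the ring from C3. O7 is bonded to C9, which bears one hydrogen and a double bond to N6. N6 carries a methyl group.

I write the step out: `C[Si](C)(C)c1cc[c:3]([O:7]/[CH:9]=[N:6]/C)nc1>>C[Si](C)(C)c1cc[c:3]([N:6](C)[CH:9]=[O:7])nc1`. As drawn, from left to right, this step is a Chapman rearrangement. C3-N6 forms and C3-O7 breaks. O7-C9 rises to a double bond and C9-N6 drops to a single bond.

I take the forecaster's reasoning next. The forecaster pictured N6 attacking C3 with O7 departing. It reasoned that the ring nitrogen should take up charge and ease the climb relative to a benzene ring. The forecaster expected a small net effect from the silyl group. It thought the poor reach of N6 toward C3 should work against that help. For the overall change, the forecaster reasoned that a formamide should be more stable than an imidate. It expected the step to release energy.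

I need an energy now. Unless the sentence names something else, read every energy as electronic energy at ωB97M-V/def2-TZVP on geometries from B3LYP-D3(BJ)/def2-SVP in the gas phase and every barrier as measured from the reactant at its lowest located minimum. I begin with the bare electronic energy. The calculation finds a barrier that comes to 39.2 kcal/mol above the reactant at its lowest located minimum, in electronic energy at ωB97M-V/def2-TZVP//B3LYP-D3(BJ)/def2-SVP in the gas phase. The blind forecast of 33.0 kcal/mol for the barrier in electronic energy above the reactant at its lowest located minimum at ωB97M-V/def2-TZVP//B3LYP-D3(BJ)/def2-SVP in the gas phase came out 6.2 kcal/mol too low.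

Now I change the kind of energy, one term at a time. Zero-point energy is the vibrational energy a molecule keeps even at absolute zero. Next comes a barrier that comes to 37.6 kcal/mol above the reactant at its lowest located minimum, in electronic energy with zero-point energy at ωB97M-V/def2-TZVP//B3LYP-D3(BJ)/def2-SVP in the gas phase. Enthalpy gives a barrier that comes to 37.6 kcal/mol above the reactant at its lowest located minimum, in enthalpy at ωB97M-V/def2-TZVP//B3LYP-D3(BJ)/def2-SVP in the gas phase. Harmonic free energy gives a barrier that comes to 37.8 kcal/mol above the reactant at its lowest located minimum, in free energy (harmonic, 1 atm) at ωB97M-V/def2-TZVP//B3LYP-D3(BJ)/def2-SVP in the gas phase. Treating the low modes after Grimme, I reach a barrier that comes to 37.7 kcal/mol above the reactant at its lowest located minimum, in free energy (low modes after Grimme, 1 atm) at ωB97M-V/def2-TZVP//B3LYP-D3(BJ)/def2-SVP in the gas phase. The standard state is the last choice. In the harmonic treatment I get a barrier that comes to 37.8 kcal/mol above the reactant at its lowest located minimum, in free energy (harmonic, 1 M) at ωB97M-V/def2-TZVP//B3LYP-D3(BJ)/def2-SVP in the gas phase. With the low modes after Grimme I get a barrier that comes to 37.7 kcal/mol above the reactant at its lowest located minimum, in free energy (low modes after Grimme, 1 M) at ωB97M-V/def2-TZVP//B3LYP-D3(BJ)/def2-SVP in the gas phase.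

Where does the count start? Each barrier so far starts from the reactant at its lowest located minimum. The minimum at the reactant end of the path is a starting point of its own. From there I count a barrier that comes to 39.9 kcal/mol above the minimum at the reactant end of the path, in electronic energy at ωB97M-V/def2-TZVP//B3LYP-D3(BJ)/def2-SVP in the gas phase.

Now I follow the step to the product. The path gives a reaction energy of -21.1 kcal/mol between the minima at the two ends of the path, in electronic energy at ωB97M-V/def2-TZVP//B3LYP-D3(BJ)/def2-SVP in the gas phase. I also have a reaction energy of -22.4 kcal/mol between the reactant and the product, each at its lowest located minimum, in electronic energy at ωB97M-V/def2-TZVP//B3LYP-D3(BJ)/def2-SVP in the gas phase. The blind forecast of -17.0 kcal/mol for the reaction energy in electronic energy between the reactant and the product, each at its lowest located minimum at ωB97M-V/def2-TZVP//B3LYP-D3(BJ)/def2-SVP in the gas phase came out 5.4 kcal/mol too high. I end on a reaction energy of -25.1 kcal/mol between the minima at the two ends of the path, in electronic energy at B3LYP-D3(BJ)/def2-SVP in the gas phase.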